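`CC(=O)[CH:6]=[N+:1]=[N-:8].c1coc(C[C:4]#[CH:7])n1>>CC(=O)[C@H:6]1[N:1]=[N:8][CH:7]=[C:4]1Cc1ncco1`

`[CH2:6]=[N+:1]=[N-:8].c1coc(C[C:4]#[CH:7])n1>>c1coc(C[C:4]2=[CH:7][N:8]=[N:1][CH2:6]2)n1`

The two reactions drawn here belong to one class: read from left to right, each is a 1,3-dipolar cycloaddition of a diazo compound to an alkyne.

Same in both: the alkyne partner, a terminal alkyne. C7 carries a hydrogen, and C4 carries a methylene link to an oxazole ring, joined at the ring carbon between its oxygen and nitrogen. The other partner is a diazo compound: C6 is the carbon end, N1 the central nitrogen with the formal plus charge, N8 the terminal nitrogen with the formal minus charge. For each member, two bonds form, C6-C4 and N8-C7, and nothing breaks. C6-N1 drops to a single bond and C4-C7 drops to a double bond. The one change: in the acetyl member, C6 carries an acetyl group and one hydrogen; in the hydrogen member, plain diazomethane, C6 carries a second hydrogen in that place. The varied group sits directly on a reacting atom, one that takes on a new bond. Products: a five-membered ring of C6, N1, N8, C7 and C4, with a nitrogen-nitrogen double bond between N1 and N8 and a carbon-carbon double bond between C4 and C7. C6 is the saturated ring carbon, and C4 keeps the methylene-linked oxazole. In the acetyl member's product, C6 is a stereocentre, drawn as one configuration.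

The energies at both levels rest on the geometries optimised at B3LYP-D3(BJ)/def2-SVP; gaps of 1.0 kcal/mol or less are left uncalled; the barriers are given in electronic energy, in the gas phase; both members' barriers are counted from the separated molecules. At M06-2X/def2-TZVP the calculation gives 18.9 kcal/mol for the acetyl member and 17.3 kcal/mol for the hydrogen member; the hydrogen member's is the lower by 1.6 kcal/mol. The barriers at ωB97M-V/def2-TZVP are 16.9 kcal/mol for the acetyl member and 16.0 kcal/mol for the hydrogen member, a gap of 0.9 kcal/mol: too close to call. Set against M06-2X/def2-TZVP, ωB97M-V/def2-TZVP moves the acetyl member's barrier by -2.0 kcal/mol and the hydrogen member's by -1.3 kcal/mol; the hydrogen member's barrier less the acetyl member's makes a gap of -1.6 kcal/mol before the change and of -0.9 kcal/mol after, a move of 0.7 kcal/mol. Taking the counted pairs of the class together, 329 pairs of 315 reactions, a single barrier moves by a median of 1.7 kcal/mol, the gap of a pair by a median of 0.2 kcal/mol, signs left aside; eight of ten gaps stay within 0.5 kcal/mol; the order that is called at M06-2X/def2-TZVP, in 252 pairs, stands at ωB97M-V/def2-TZVP in 239, is turned round in none and is too close to call in 13; this pair is among those counted. For a further pair of this class, take the gap at M06-2X/def2-TZVP as the estimate of the gap at ωB97M-V/def2-TZVP, usually to within 0.5 kcal/mol; against a gap's 0.2 kcal/mol, a barrier's own median move is 1.7 kcal/mol: twice as much or more; the 0.5 kcal/mol comes from the spread of the gaps' moves and says nothing of the error of either level. With 0.7 kcal/mol, the move of this pair's gap lies beyond the allowance of 0.5 kcal/mol; the hydrogen member has the lower barrier at M06-2X/def2-TZVP; at ωB97M-V/def2-TZVP the two are too close to call.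

How often such an estimate holds was counted on some computed cases of the class; for further cases it may hold less often.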